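`Br[c:1]1[cH:2][cH:4]o[cH:9]1.O=C/[CH:3]=[CH:5]/C(F)(F)F`

Six atoms carry all the change at the saddle point: C4, C2, C1 and C9 of the bromofuran `Brc1ccoc1`, and C3 and C5 of the enal `O=C/C=C/C(F)(F)F`. With labels the step is `Br[c:1]1[cH:2][cH:4]o[cH:9]1.O=C/[CH:3]=[CH:5]/C(F)(F)F>>O=C[C@H:3]1[C@@H:4]2O[C@@H:9]([C:1](Br)=[CH:2]2)[C@@H:5]1C(F)(F)F`. Two new bonds close this ring. C4-C3 forms between a carbon next to the furan oxygen and the alkene carbon that bears the aldehyde group. C9-C5 forms between the other carbon next to that oxygen and the alkene carbon that bears the trifluoromethyl group. Bromine stays on C1. C2-C1 rises to a double bond. C4-C2 drops to a single bond, C1-C9 drops to a single bond, and C3-C5 drops to a single bond. The product `O=C[C@@H:3]1[C@@H:5](C(F)(F)F)[C@H:9]2O[C@@H:4]1[CH:2]=[C:1]2Br` keeps the oxygen as a bridge between C4 and C9. The saddle point that was located is the endo one, with the enal s-cis.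

The saddle point and the minima on both sides were optimised at B3LYP-D3(BJ)/def2-SVP; every other level named below is a single point on those geometries. How high is the climb, and how does the figure depend on the level that is quoted with it? A word on conventions: what follows is electronic energy at B3LYP-D3(BJ)/def2-SVP in the gas phase wherever nothing else is named, with each barrier counted from the separated molecules.

At the geometry's own level the step has an 8.6 kcal/mol barrier in electronic energy above the separated molecules at B3LYP-D3(BJ)/def2-SVP in the gas phase. The product side comes out with a reaction energy of -14.0 kcal/mol in electronic energy between the separate, relaxed molecules of the two sides at B3LYP-D3(BJ)/def2-SVP in the gas phase.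

What does the same method give with another small basis set? On the same geometries the step has an 8.4 kcal/mol barrier in electronic energy above the separated molecules at B3LYP-D3(BJ)/6-31G(d)//B3LYP-D3(BJ)/def2-SVP in the gas phase. Set against the starting figure, in electronic energy in the gas phase, the change from B3LYP-D3(BJ)/def2-SVP to B3LYP-D3(BJ)/6-31G(d)//B3LYP-D3(BJ)/def2-SVP moves the barrier, counted from the separated molecules, by 0.2 kcal/mol, which counts as about the same. This level also returns a reaction energy of -15.4 kcal/mol in electronic energy between the separate, relaxed molecules of the two sides at B3LYP-D3(BJ)/6-31G(d)//B3LYP-D3(BJ)/def2-SVP in the gas phase.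

And with the triple-zeta set? Here the calculation finds a 13.6 kcal/mol barrier in electronic energy above the separated molecules at B3LYP-D3(BJ)/def2-TZVP//B3LYP-D3(BJ)/def2-SVP in the gas phase. In electronic energy in the gas phase, the change from B3LYP-D3(BJ)/def2-SVP to B3LYP-D3(BJ)/def2-TZVP//B3LYP-D3(BJ)/def2-SVP raises the barrier, counted from the separated molecules, by 5.0 kcal/mol. Alongside it stands a reaction energy of -8.0 kcal/mol in electronic energy between the separate, relaxed molecules of the two sides at B3LYP-D3(BJ)/def2-TZVP//B3LYP-D3(BJ)/def2-SVP in the gas phase.

What remains is the one level with another method behind it. It gives a 10.0 kcal/mol barrier in electronic energy above the separated molecules at M06-2X/6-31G(d)//B3LYP-D3(BJ)/def2-SVP in the gas phase, along with a reaction energy of -19.9 kcal/mol in electronic energy between the separate, relaxed molecules of the two sides at M06-2X/6-31G(d)//B3LYP-D3(BJ)/def2-SVP in the gas phase. In electronic energy in the gas phase, the change from B3LYP-D3(BJ)/def2-SVP to M06-2X/6-31G(d)//B3LYP-D3(BJ)/def2-SVP raises the barrier, counted from the separated molecules, by 1.4 kcal/mol. Outside that comparison, ωB97M-V/def2-TZVP, which benchmarks usually find more accurate, gives this step a barrier of 14.0 kcal/mol and a reaction energy of -17.8 kcal/mol on the same geometries.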